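Study notes on one step, starting with the groups at the reacting atoms as drawn: `Fc1c(F)c(F)c(C[C:5]#[CH:2])c(F)c1F.C1CO[BH:1]O1>>Fc1c(F)c(F)c(C/[CH:5]=[CH:2]/[B:1]2OCCO2)c(F)c1F`. C2 is the terminal alkyne carbon, and besides its bond to C5 it carries one hydrogen. C5 is the internal alkyne carbon and carries a methylene group. That methylene links it to a benzene ring with five fluorines, one on each remaining ring carbon. The boron partner is `[BH:1]1OCCO1`, a five-membered ring made of boron, two oxygens and two methylene carbons. B1 carries the two ring oxygens and H1.

As drawn, from left to right, this step is a hydroboration of an alkyne by a free monomeric borane, boron and hydrogen adding to one side over four centres.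

Two bonds form and one breaks. C2-B1 forms, joining the terminal carbon to boron. C5-H1 forms, placing the hydrogen taken from boron on the internal carbon. B1-H1 breaks. C2-C5 is a triple bond in `[CH:2]#[C:5]Cc1c(F)c(F)c(F)c(F)c1F` and is drawn as a double bond in `Fc1c(F)c(F)c(C/[CH:5]=[CH:2]/[B:1]2OCCO2)c(F)c1F`. New in the product: C2 bears B1 and its own hydrogen, C5 bears the former H1 and the methylene group, and B1 and that methylene group stand trans across the double bond as drawn.

Gas phase, electronic energies, barriers from the separated molecules; the geometries come from B3LYP-D3(BJ)/def2-SVP. The barrier of this step: 36.8 kcal/mol at B3LYP/def2-SVP; 30.8 kcal/mol at B3LYP-D3(BJ)/def2-SVP; the move, -6.0 kcal/mol. The moves of 126 steps computed alike in its class have the median -6.3 kcal/mol; between -8.4 kcal/mol and -5.3 kcal/mol fall eight of ten moves: this step lies inside that span. For a next step computed alike expect the barrier at B3LYP-D3(BJ)/def2-SVP within 2.1 kcal/mol of its barrier at B3LYP/def2-SVP plus the class's median: among the steps counted the allowance covered eight of ten or more. The bare distance between this step's two barriers is 6.0 kcal/mol; adding the median gives 30.5 kcal/mol and leaves 0.3 kcal/mol: within the allowance. The 126 steps counted do not include this step.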